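At the reacting carbons of `C[C:8]1=[CH:7][CH2:13][CH2:3][CH:4]=[C:5]1c1ccncc1.[CH:11]#[CH:2]>>C[c:8]1[cH:7][cH:13][cH:3][cH:4][c:5]1-c1ccncc1.[CH2:11]=[CH2:2]` stand two adjacent methylene groups, C13 and C3, and each has as its other ring neighbour a carbon with one hydrogen, C7 beside C13 and C4 beside C3. The step drawn here, read from left to right, is a transfer of two hydrogens from a cyclohexadiene to an alkyne, drawn as one step. The cyclohexadiene is a six-membered carbon ring with two double bonds. These join C8 to C7 and C4 to C5, and the single bond C5-C8 links them. C8 bears a methyl group and C5 a pyridine ring, bound through the ring carbon para to the nitrogen. The alkyne is ethyne, with one hydrogen on each of C11 and C2 and a triple bond between them. Of the two hydrogens on each methylene group, H13 on C13 and H3 on C3 are the ones that react. H13-C13 and C3-H3 break, and H13-C11 and H3-C2 form. The C11-C2 triple bond drops to a double bond. In the ring, C13-C7, C13-C3, C3-C4 and C5-C8, drawn single in the cyclohexadiene, gain double-bond character, and C8-C7 and C4-C5, drawn double, give up part of theirs. What is new in the products is a benzene ring, in which C13 and C3 each bear one hydrogen, and ethene, with two hydrogens on each of C11 and C2. Both barriers start from the separated molecules; B3LYP-D3(BJ)/def2-SVP is the level of geometries, harmonic frequencies and energies alike; the gases are ideal, 1 atm each, 298.15 K; in this class two molecules meet at the saddle point. A Gibbs free energy of activation adds to the electronic barrier the changes in zero-point energy, thermal enthalpy and, times minus the temperature, entropy. This step's correction, +7.1 kcal/mol, is the barrier in free energy, 30.4 kcal/mol, less the electronic barrier, 23.3 kcal/mol. Taken alone the entropy term amounts to +10.6 kcal/mol; joining two freely moving molecules into one unit at the saddle point trades translation and rotation for vibration. The median of the corrections over 46 counted steps of this class is +7.6 kcal/mol; between +7.1 kcal/mol and +9.1 kcal/mol lie four of five; the step told here lies at the lower end of that range. A margin of 1.5 kcal/mol around the electronic barrier plus 7.6 kcal/mol took in at least four in five of these steps: keep it for a further step. The rule's answer for this step is 30.9 kcal/mol, the calculated barrier 30.4 kcal/mol; they part by 0.5 kcal/mol: inside the margin. With the geometries unchanged, a better level, ωB97M-V/def2-TZVP, gives this step an electronic barrier of 34.2 kcal/mol.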